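`FC[C:5](CF)=[O+:8][O-:7].COC(=O)CC[OH:3]`

Bonds to make and break sit at C5, O3, O7 and H3 in `FC[C:5](CF)=[O+:8][O-:7].COC(=O)CC[OH:3]>>COC(=O)CC[O:3][C:5](CF)(CF)[O:8][OH:7]`. As drawn, from left to right, this step is an addition of the O-H bond of a single water or alcohol molecule across a carbonyl oxide, computed in the gas phase. New on the product side: C5-O3 and O7-H3. Gone: O3-H3, with H3 passing from O3 to O7. C5-O8 drops to a single bond. On the left, the carbonyl oxide has C5 double-bonded to O8, with the positive formal charge on O8 and the negative one on the terminal O7. C5 also carries two identical fluoromethyl groups, each with one fluorine. The alcohol partner is a methyl ester: from its carbonyl carbon, two methylene groups lead out to the hydroxyl oxygen O3, which holds H3. On the right stands one neutral molecule with no formal charges on any atom. C5 there has four single bonds: to O3, to O8 and to the two fluoromethyl carbons. O8 links C5 to O7, and O7 ends in H3, which makes a hydroperoxide group. O3 now has two carbon neighbours, the methylene carbon of the ester's chain and C5. By reaction energy is meant the difference between the separate, relaxed molecules of the two sides; electronic energies in the gas phase are used throughout; the geometries come from B3LYP-D3(BJ)/def2-SVP and stay the same at both levels. This step's reaction energy reads -49.6 kcal/mol at M06-2X/def2-TZVP and -48.2 kcal/mol at ωB97M-V/def2-TZVP: a shift of +1.4 kcal/mol. In this class, with 124 steps counted, the median shift is +1.6 kcal/mol, with eight of ten between +0.6 kcal/mol and +2.2 kcal/mol; this step is not among those counted; it lies inside that span. On a further step of the class, the estimate of the reaction energy at ωB97M-V/def2-TZVP is the value at M06-2X/def2-TZVP plus 1.6 kcal/mol, give or take 1.0 kcal/mol, as far as that span reaches from the median; such a margin covers the move from one level to the other and says nothing of the error left at the second; 1.0 kcal/mol of margin on a median of 1.6 kcal/mol is more than half: what carries to a further step is the direction of the shift more than its size. For this step the rule yields -49.6 kcal/mol plus 1.6 kcal/mol, that is -48.0 kcal/mol, where ωB97M-V/def2-TZVP gives -48.2 kcal/mol; the difference, 0.2 kcal/mol, is inside the margin; taken over unchanged, the value at M06-2X/def2-TZVP would lie 1.4 kcal/mol from the one at ωB97M-V/def2-TZVP.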